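Reading the drawing of `CC(O)(C[CH2:7]C)[CH:5]=[O:4]>>CC1(O)C[CH:7](C)[CH:5]1[OH:4]`: C5 is an aldehyde carbon, double-bonded to O4, carrying one hydrogen and attached to a carbon that holds a hydroxyl group and a methyl group, and that same carbon reaches C7 through one methylene group. This step is classed by the bonds that change in it: a carbon-carbon bond forms, a hydrogen-oxygen bond forms, a carbon-hydrogen bond breaks and a carbon-oxygen double bond becomes a single bond; the other members are steps that start from one molecule, taken from two public data sets and computed anew, that share this pattern. The sorting looks at the changing bonds and at which of them share an atom, at nothing beyond in the molecule; the members hold up to 10 non-hydrogen atoms.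

Back to this molecule. It is an open chain with no ring anywhere, and C7 is a second methylene carbon, carrying H7, one further hydrogen and the terminal methyl group of the chain. C5 and C7 are the two ends of a four-carbon stretch, with the hydroxyl-bearing carbon and the methylene group between them. H7 starts on C7 and O4 starts on C5, so the oxygen of the aldehyde group is what takes up H7. In the same step C7-H7 breaks, O4-H7 forms, C7-C5 forms and C5-O4 drops to a single bond. At the saddle point the reacting atoms C7, H7, O4 and C5 form a ring of four atoms.

New in the product `C[CH:7]1CC(C)(O)[CH:5]1[OH:4]` is a cyclobutane ring, closed by C7-C5. C5 now bears a hydroxyl group, made of O4 and the former H7, and C7 bears its methyl group and one hydrogen.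

One level throughout, B3LYP-D3(BJ)/def2-SVP, gas phase, geometries and harmonic frequencies included; in this class one molecule passes through the saddle point; each barrier is taken from the minimum at the reactant end of the path. The zero-point energy is the vibrational energy left at absolute zero; the saddle point's share less the starting point's is added to the electronic barrier. In electronic energy the barrier is 84.9 kcal/mol, with zero-point energy 81.7 kcal/mol: this step's correction comes to -3.2 kcal/mol. Over 96 counted steps of the class: a median correction of -3.5 kcal/mol, -4.5 kcal/mol to -2.6 kcal/mol for four in five; this step's correction lies inside that range. For a further step of the class: its electronic barrier less 3.5 kcal/mol, margin 1.0 kcal/mol: enough in at least four of five counted steps. On this step the rule predicts 81.4 kcal/mol, the calculation finds 81.7 kcal/mol, 0.3 kcal/mol away, inside the margin.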